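The bonds to be made in `C[C:3](Cl)=[C:2]=O.COC(=O)OC[CH:5]=[O:6]>>COC(=O)OC[C@@H:5]1[C@:3](C)(Cl)[C:2](=O)[O:6]1` are C3-C5 and C2-O6, and C3-C2 and C5-O6 each drop to a single bond. Every atom of the two reactants reappears in the product, so nothing leaves the reaction as a by-product. One reactant, `C[C:3](Cl)=[C:2]=O`, is a ketene. Its C3 carries a methyl group and a chlorine atom and is double-bonded to C2, and C2 is double-bonded in turn to an oxygen atom that bears no label. The other reactant, `COC(=O)OC[CH:5]=[O:6]`, is an aldehyde. Its C5 bears one hydrogen, is double-bonded to O6, and is tied through a methylene group to the oxygen of a methyl carbonate. That carbonate group carries no label, and it reappears unchanged in the product, still attached through the methylene group to C5. The product, `COC(=O)OC[C@H:5]1[O:6][C:2](=O)[C@@:3]1(C)Cl`, is a four-membered lactone. Going round its ring from C2, one meets C3, then C5, then O6, and O6 is joined back to C2. C2 keeps the unlabelled oxygen as a carbonyl oxygen and is bonded to O6 as well. C3 ends with four different groups on it: the methyl group, the chlorine atom, C2 and C5. C5 likewise ends with four: the hydrogen, the methylene group, C3 and O6. Both are drawn as stereocentres in the product. No atom in either reactant or in the product carries a formal charge. How high is the barrier to this ring closure?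

No structure was relaxed in a solvent: each number there rests on single points at the gas-phase geometries and is set against the gas phase; energies are electronic, at B3LYP-D3(BJ)/def2-SVP, the barrier counted from the complex of the two partners; 0.5 kcal/mol or less counts as about the same. For this step the calculation gives a barrier of 24.9 kcal/mol in the gas phase. For acetonitrile, the conductor-like model lowers the barrier by 1.9 kcal/mol; SMD lowers it by 2.3 kcal/mol. For toluene, the conductor-like model lowers the barrier by 1.1 kcal/mol; SMD lowers it by 1.2 kcal/mol. In the conductor-like model the barrier comes out 0.8 kcal/mol lower in acetonitrile than in toluene. By charge is meant the IAO charge. The labelled atoms are C2 and C3 of the ketene and C5 and O6 of the aldehyde, where C3-C5 and C2-O6 form and C3-C2 and C5-O6 drop to single bonds. Signs aside, the labelled atoms bear 0.13 e less charge at the transition state than at the reactant end of the path. Of every 100 steps computed alike whose labelled atoms bear over 0.10 e less charge, signs aside, at the transition state, acetonitrile in the conductor-like model lowers the barrier in 31, leaves it about the same in 36 and raises it in 33: this step is one of the 31 with the lower barrier; in SMD acetonitrile lowers this step's barrier.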